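Before any number is asked for, what do the drawn structures alone settle? The reactant is `N[CH:1]([C-:8]=[NH2+:6])[C:3](=O)O`. C1 is a carbon with one hydrogen, and it carries three groups: an amino group, the carboxylic acid carbon C3, and C8. C8 is drawn with a negative formal charge and a double bond to N6, which bears two hydrogens and a positive formal charge. C8 has only two neighbours, C1 and N6. The product is `N/[CH:1]=[C:8](\[C:3](=O)O)[NH2:6]`. There the acid group sits on C8, C1 keeps its amino group and its hydrogen, and N6 is a plain amino nitrogen without formal charge.

So the acid group moves from one carbon to the adjacent one. C3-C1 breaks. C3-C8 forms. C8-C1 rises to a double bond, and C8-N6 drops to a single bond. C1, C3 and C8 are the three atoms of the ring that the reacting atoms form at the transition state.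

That leaves open what a drawing cannot tell. How do the two bonds to C3 stand at the start of the stretch in which the bonds change? Where on that stretch does the transition state lie? Is the transfer made in one stage or in several? How high is the barrier?

Two conventions have to be fixed, or the numbers mean nothing. For the energies, the level is B3LYP-D3(BJ)/def2-SVP in the gas phase and the energies are given in electronic energy, unless something else is named; a barrier is counted from the minimum at the reactant end of the path. For the bonds, by bond order is meant the Wiberg bond order in the IAO basis.

What has to be known at the reactant end is the distance of C3 from each of its two carbon partners, and the energy that goes with it. The calculation gives that 2% into the stretch of the path in which the bonds change, the electronic energy at B3LYP-D3(BJ)/def2-SVP in the gas phase stands at 9.7 kcal/mol above the minimum at the reactant end of the path; C3-C8 is 2.23 Å long (bond order 0.05), C3-C1 is 1.61 Å long (0.83).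

Next comes the question of the shape of the path, and here along the path the bonds change in one stage.

Then the position of the top must be known, and by the calculation the transition state lies at 50% of the stretch of the path in which the bonds change. Measured on the bonds themselves, judged by how far the bond changes have come, the transition state is central.

What is there to look at in the molecule at that place? Again the two bonds that C3 holds within the three-membered ring, their lengths and their bond orders. The calculation finds that 50% into the stretch of the path in which the bonds change, the electronic energy at B3LYP-D3(BJ)/def2-SVP in the gas phase stands at 29.4 kcal/mol above the minimum at the reactant end of the path; C3-C8 is 1.89 Å long (bond order 0.43), C3-C1 is 1.95 Å long (0.43).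

How does each bond to C3 cross its own midpoint? For the breaking bond, C3-C1 is half changed at 47% of the stretch of the path in which the bonds change; for the forming bond, C3-C8 is half changed at 54% of that stretch.

The last question is the height of the climb. The path's own level yields a barrier of 29.4 kcal/mol in electronic energy above the minimum at the reactant end of the path at B3LYP-D3(BJ)/def2-SVP in the gas phase. A sceptic asks for a second opinion on the same geometries, and that calculation gives a barrier of 32.6 kcal/mol in electronic energy above the minimum at the reactant end of the path at ωB97M-V/def2-TZVP//B3LYP-D3(BJ)/def2-SVP in the gas phase.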